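Let us read the drawing, and start with what sits on the reacting atoms of `CCC[C:6]1=[CH:1][C@:2](C)([C:9](C)=O)[CH:7]=[CH:4]1>>CCC[C:6]1=[CH:4][CH:7]=[C:2](C)[C@H:1]1[C:9](C)=O`. C2 is the one saturated ring carbon, and it carries two groups: a methyl group and an acetyl group, whose carbonyl carbon is C9. Its ring neighbours are C1 and C7, each a ring carbon with one hydrogen. C1 is joined to C6, which bears the propyl group, and C6 is joined to C4, which closes the ring through C7. Which bonds must change? C9-C2 breaks and C9-C1 forms, so the acetyl group ends up on C1 while the methyl group stays on C2, now an alkene carbon. The double bonds move as well: C2-C7 and C6-C4 each rise to a double bond, while C1-C6 and C4-C7 each drop to a single bond.

As drawn, from left to right, this step is a [1,5]-sigmatropic shift of an acyl group around a cyclopentadiene ring.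

What would you expect from the structures alone? The forecaster reasoned that C9 could bridge C1 and C2 in a single arrangement. It reasoned that the carbon-oxygen double bond would accept electron density from the diene. The forecaster reasoned that two bonds sharing C9 would change together with neither leading. It expected a transition state midway between the two ends of the path. It expected a single smooth stage with no intermediate. The forecaster judged the barrier to be typical of acyl shifts on cyclopentadienes.

Now follow the path from the reactant end. The setting, unless another is named: electronic energy, B3LYP-D3(BJ)/def2-SVP, the gas phase, with a barrier measured from the minimum at the reactant end of the path. The charges are IAO charges and the bond orders are of Wiberg's kind, in the IAO basis.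

Take the distances from C9 to C1 and to C2: 24% into the stretch of the path in which the bonds change, the electronic energy at B3LYP-D3(BJ)/def2-SVP in the gas phase stands at 9.3 kcal/mol above the minimum at the reactant end of the path; C9-C1 is 2.19 Å long (bond order 0.09), C9-C2 is 1.64 Å long (0.81).

Where does the transition state lie? The transition state lies at 52% of the stretch of the path in which the bonds change. The blind forecast that the transition state would be central holds: judged by how far the bond changes have come at the transition state, 49% on average (under 40% early, over 60% late), the transition state is central; the per cent of the stretch says where it lies on the way, which is another measure.

Look again at C9, C1 and C2: 52% into the stretch of the path in which the bonds change, the electronic energy at B3LYP-D3(BJ)/def2-SVP in the gas phase stands at 21.3 kcal/mol above the minimum at the reactant end of the path; C9-C1 is 1.93 Å long (bond order 0.42), C9-C2 is 1.94 Å long (0.41).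

At 52% of that stretch the path is not yet at its end: the energy there lies 26.3 kcal/mol above the minimum at the product end of the path. The step shows a reaction energy that comes to -5.0 kcal/mol between the minima at the two ends of the path, in electronic energy at B3LYP-D3(BJ)/def2-SVP in the gas phase.

How high is the barrier? The calculation finds a barrier of 25.6 kcal/mol above the minimum at the reactant end of the path, in electronic energy at ωB97M-V/def2-TZVP//B3LYP-D3(BJ)/def2-SVP in the gas phase. The path itself carries a barrier of 21.3 kcal/mol above the minimum at the reactant end of the path, in electronic energy at B3LYP-D3(BJ)/def2-SVP in the gas phase. The blind forecast of 16.0 kcal/mol for the barrier in electronic energy above the minimum at the reactant end of the path at B3LYP-D3(BJ)/def2-SVP in the gas phase came out 5.3 kcal/mol too low.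

Do C9-C1 and C9-C2 change in one go or one after the other? C9-C2 reaches half of its change at 49% of the stretch of the path in which the bonds change, and C9-C1 reaches half of its change at 55% of that stretch. The blind forecast that the two bonds would change together along the path meets numbers that point both ways: the nearly equal lengths and bond orders at the transition state lean in its favour, while the halfway points put C9-C2 slightly ahead, though not by enough on every measure for a firm call.

As for the profile as a whole, the forecast that the path would run in one stage holds: the path runs in one stage.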